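`CS(=O)(=O)n1[cH:9][cH:8][cH:3][cH:7]1.COC(=O)C[CH:6]=[O:4]`

The five-membered ring of the first partner carries a methylsulfonyl group on its nitrogen, and C9 and C7 are the two ring carbons bonded to that nitrogen. The second partner is an aldehyde: C6 is double-bonded to O4 and bears one hydrogen and a methylene group, and that methylene group carries a methyl ester group. Written out, the step is `CS(=O)(=O)n1[cH:9][cH:8][cH:3][cH:7]1.COC(=O)C[CH:6]=[O:4]>>COC(=O)C[C@H:6]1[C@H:9]2N(S(C)(=O)=O)[C@H:7]([CH:3]=[CH:8]2)[O:4]1`. As drawn, from left to right, this step is a hetero-Diels-Alder reaction of a diene with a heterodienophile. Two bonds form, C9-C6 and C7-O4. C6-O4 drops to a single bond. In the ring of the first partner, C9-C8 and C3-C7 drop to single bonds, and C8-C3 rises to a double bond. In the product, the nitrogen bridges C9 and C7 of a new six-membered ring that also holds C8, C3, O4 and C6. The transition state is exo, and its reacting atoms form a ring of six atoms.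

How high is the saddle point of this step? How much does that number move when the same structures are taken to other levels? And what energy separates the two ends of the path?

For the height of the saddle point, what follows is electronic energy at ωB97M-V/def2-TZVP on geometries from B3LYP-D3(BJ)/def2-SVP in the gas phase, with each barrier counted from the separated molecules, wherever nothing else is named. The calculation finds a barrier of 28.3 kcal/mol at ωB97M-V/def2-TZVP//B3LYP-D3(BJ)/def2-SVP in the gas phase, in electronic energy, above the separated molecules.

The barrier in electronic energy above the separated molecules in the gas phase, always with the saddle point and the minima on both sides as optimised at B3LYP-D3(BJ)/def2-SVP, comes to 24.3 kcal/mol at B3LYP-D3(BJ)/def2-SVP, 30.8 kcal/mol at B3LYP-D3(BJ)/def2-TZVP, 26.2 kcal/mol at ωB97X-D/def2-SVP, 31.7 kcal/mol at ωB97X-D/def2-TZVP and 28.3 kcal/mol at ωB97M-V/def2-TZVP. Each shift is then counted against the level on which the geometries were optimised. With B3LYP-D3(BJ)/def2-SVP as the reference, ωB97X-D/def2-SVP//B3LYP-D3(BJ)/def2-SVP gives a barrier, counted from the separated molecules, that is 1.9 kcal/mol higher, in electronic energy in the gas phase. In the same way, with B3LYP-D3(BJ)/def2-SVP as the reference, B3LYP-D3(BJ)/def2-TZVP//B3LYP-D3(BJ)/def2-SVP gives a barrier, counted from the separated molecules, that is 6.5 kcal/mol higher, in electronic energy in the gas phase. The last of these comparisons concerns the remaining level with a shift of its own: with B3LYP-D3(BJ)/def2-SVP as the reference, ωB97X-D/def2-TZVP//B3LYP-D3(BJ)/def2-SVP gives a barrier, counted from the separated molecules, that is 7.4 kcal/mol higher, in electronic energy in the gas phase.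

There remains the question of where the step leads. The step comes with a 24.9 kcal/mol reaction energy at B3LYP-D3(BJ)/def2-SVP in the gas phase, in electronic energy, between the minima at the two ends of the path. It also comes with an 18.1 kcal/mol reaction energy at ωB97M-V/def2-TZVP//B3LYP-D3(BJ)/def2-SVP in the gas phase, in electronic energy, between the minima at the two ends of the path.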